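`C[N:1]=[N+:8]=[N-:9].C[C:6](C)=[CH2:3]`

Student: What does swapping the methyl group on N1 of an azide for a pentafluorophenyl group do to its cycloaddition with `[CH2:3]=[C:6](C)C`?

Tutor: Start with the drawings. In `C[N:1]=[N+:8]=[N-:9]` a methyl group sits on N1, and in `[N-:9]=[N+:8]=[N:1]c1c(F)c(F)c(F)c(F)c1F` a pentafluorophenyl group sits on that same atom. On the alkene, C6 carries two methyl groups and C3 is the methylene end. Two new bonds form: N1-C6 and N9-C3, while C6-C3 and N1-N8 each drop to a single bond. At the transition state the reacting atoms form a ring of five atoms. The one change stands directly on N1, an atom of the new bond N1-C6.

The forecaster reasoned that the alkene would be the nucleophilic partner and that the empty orbital of the azide would govern the barrier. It reasoned that a methyl group would raise that orbital, whereas the five fluorines would pull it down. The forecaster concluded that the pentafluorophenyl azide should have the lower barrier, and that the electronic effect should outweigh any penalty at N1.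

What follows is electronic energy at ωB97M-V/def2-TZVP on geometries from B3LYP-D3(BJ)/def2-SVP in the gas phase wherever nothing else is named, with each barrier counted from the separated molecules. As for the order of the two members, the blind forecast that the pentafluorophenyl member would have the lower barrier holds: the barrier in electronic energy above the separated molecules at ωB97M-V/def2-TZVP//B3LYP-D3(BJ)/def2-SVP in the gas phase for the pentafluorophenyl member, 17.5 kcal/mol, is lower than that for the methyl member, 21.1 kcal/mol. The blind forecast of 3.0 kcal/mol for the gap by which the pentafluorophenyl member would lie below the other, both barriers taken in electronic energy above the separated molecules at ωB97M-V/def2-TZVP//B3LYP-D3(BJ)/def2-SVP in the gas phase, came out 0.6 kcal/mol too small, which counts as a hit. In the calculation, the barrier in electronic energy above the separated molecules at ωB97M-V/def2-TZVP//B3LYP-D3(BJ)/def2-SVP in the gas phase of the pentafluorophenyl member lies 3.6 kcal/mol below that of the methyl member.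

Now open up the two transition states. By bond order is meant the Wiberg bond order in the IAO basis, at B3LYP-D3(BJ)/def2-SVP. The transition state is early in both members, and the mean share of their change in bond order that the two forming bonds have made at the transition state of the methyl member, 34%, and that at the transition state of the pentafluorophenyl member, 35%, are about the same.

Take the bond on the atom that carries the changed group: N1-C6 at the transition state of the methyl member, 2.20 Å, is shorter than that bond at the transition state of the pentafluorophenyl member, 2.28 Å. At the other end of the azide stands the second new bond, and there N9-C3 at the transition state of the methyl member, 2.12 Å, is longer than that bond at the transition state of the pentafluorophenyl member, 2.02 Å.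

Inside each member, the two forming distances can be set side by side. For the methyl member, N9-C3 at the transition state of the methyl member, 2.12 Å, is shorter than N1-C6, 2.20 Å. For the pentafluorophenyl member, N9-C3 at the transition state of the pentafluorophenyl member, 2.02 Å, is shorter than N1-C6, 2.28 Å, and at the transition state of the pentafluorophenyl member, N9-C3 is further along than N1-C6.

How evenly do the two bonds change in each member? Here the synchronicity at the transition state of the methyl member, 0.88, is larger than that at the transition state of the pentafluorophenyl member, 0.78.

The step ends in the closed rings of `CN1N=NCC1(C)C` and `CC1(C)CN=NN1c1c(F)c(F)c(F)c(F)c1F`, and the reaction energy in electronic energy between the separate, relaxed molecules of the two sides at ωB97M-V/def2-TZVP//B3LYP-D3(BJ)/def2-SVP in the gas phase for the pentafluorophenyl member, -32.2 kcal/mol, is lower than that for the methyl member, -31.1 kcal/mol.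

Does the N9-C3 distance at the transition state go along with the barrier?

In this pair the lower barrier in electronic energy above the separated molecules at ωB97M-V/def2-TZVP//B3LYP-D3(BJ)/def2-SVP in the gas phase goes with the shorter N9-C3 distance at the transition state.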